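In `C[SiH:2](C)[CH2:7]/[CH:1]=[CH:5]/Oc1ccccc1>>C[SiH:2](C)[C@H:5](Oc1ccccc1)[CH:1]=[CH2:7]` I have to make Si2-C5 and break Si2-C7. The step drawn here, read from left to right, is a 1,3-silyl shift of an allylsilane. I go through the drawing atom by atom. The silicon carries two methyl groups and a hydrogen, and it starts on C7. C5 carries the phenoxy group. The reactant has its double bond at C1-C5, and the product has it at C7-C1. So C1-C5 drops to a single bond and C7-C1 rises to a double bond in the same step. In the product, silicon and the phenoxy group share C5, and C7 is a terminal methylene end. The phenyl ring is drawn alike on both sides, and I leave it alone.

Now the open questions. How high is the saddle point between these two structures? One saddle point can be quoted as several numbers, so which kind of energy am I quoting? From where do I count? And where does the step end?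

I fix my convention here: energies are given in electronic energy at ωB97M-V/def2-TZVP//B3LYP-D3(BJ)/def2-SVP in the gas phase, unless something else is named, and a barrier is counted from the reactant at its lowest located minimum. For the saddle point, the calculation gives a barrier of 51.7 kcal/mol in electronic energy above the reactant at its lowest located minimum at ωB97M-V/def2-TZVP//B3LYP-D3(BJ)/def2-SVP in the gas phase. That is my reference, and I now go through the other kinds of energy one at a time.

Zero-point energy is the vibrational energy that a molecule keeps even at absolute zero. With that term included, I arrive at a barrier of 50.5 kcal/mol in electronic energy with zero-point energy above the reactant at its lowest located minimum at ωB97M-V/def2-TZVP//B3LYP-D3(BJ)/def2-SVP in the gas phase. As a shift, going from electronic energy to electronic energy with zero-point energy at B3LYP-D3(BJ)/def2-SVP in the gas phase lowers the barrier, counted from the reactant at its lowest located minimum, by 1.3 kcal/mol.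

Next I write down a barrier of 50.1 kcal/mol in enthalpy above the reactant at its lowest located minimum at ωB97M-V/def2-TZVP//B3LYP-D3(BJ)/def2-SVP in the gas phase. Viewed as a shift, going from electronic energy to enthalpy at B3LYP-D3(BJ)/def2-SVP in the gas phase lowers the barrier, counted from the reactant at its lowest located minimum, by 1.6 kcal/mol.

Then I note a barrier of 51.9 kcal/mol in free energy (harmonic, 1 atm) above the reactant at its lowest located minimum at ωB97M-V/def2-TZVP//B3LYP-D3(BJ)/def2-SVP in the gas phase. For the shift, going from electronic energy to free energy (harmonic, 1 atm) at B3LYP-D3(BJ)/def2-SVP in the gas phase moves the barrier, counted from the reactant at its lowest located minimum, by 0.2 kcal/mol, which counts as about the same.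

The treatment of the low modes comes next, and I take a barrier of 51.3 kcal/mol in free energy (low modes after Grimme, 1 atm) above the reactant at its lowest located minimum at ωB97M-V/def2-TZVP//B3LYP-D3(BJ)/def2-SVP in the gas phase. Its shift is this: going from electronic energy to free energy (low modes after Grimme, 1 atm) at B3LYP-D3(BJ)/def2-SVP in the gas phase moves the barrier, counted from the reactant at its lowest located minimum, by 0.4 kcal/mol, which counts as about the same.

The standard state is the last switch on my list. The harmonic treatment gives a barrier of 51.9 kcal/mol in free energy (harmonic, 1 M) above the reactant at its lowest located minimum at ωB97M-V/def2-TZVP//B3LYP-D3(BJ)/def2-SVP in the gas phase. The low-mode treatment gives a barrier of 51.3 kcal/mol in free energy (low modes after Grimme, 1 M) above the reactant at its lowest located minimum at ωB97M-V/def2-TZVP//B3LYP-D3(BJ)/def2-SVP in the gas phase.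

Next comes the starting point of the count. The minimum at the reactant end of the path is a starting point of its own, and from it the calculation has a barrier of 51.7 kcal/mol in electronic energy above the minimum at the reactant end of the path at ωB97M-V/def2-TZVP//B3LYP-D3(BJ)/def2-SVP in the gas phase.

That leaves the far end of the step. I note a reaction energy of 7.2 kcal/mol in electronic energy between the minima at the two ends of the path at B3LYP-D3(BJ)/def2-SVP in the gas phase. The step has a reaction energy of 7.0 kcal/mol in electronic energy between the minima at the two ends of the path at ωB97M-V/def2-TZVP//B3LYP-D3(BJ)/def2-SVP in the gas phase.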